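`c1ccc([C:7]#[N+:5][S-:2])cc1.c1csc([C:3]#[CH:9])c1>>c1ccc(-[c:7]2[n:5][s:2][cH:9][c:3]2-c2cccs2)cc1`

`c1ccc([C:7]#[N+:5][S-:2])cc1.C1CC1[C:3]#[CH:9]>>c1ccc(-[c:7]2[n:5][s:2][cH:9][c:3]2C2CC2)cc1`

The two reactions drawn here belong to one class: read from left to right, each is a 1,3-dipolar cycloaddition of a nitrile sulfide to an alkyne.

One group is changed between these two drawings, the group on C3: the 2-thienyl member has a 2-thienyl group there, and the cyclopropyl member has a cyclopropyl group. A 2-thienyl group is a thiophene ring, five atoms of which one is sulfur, joined through the carbon beside that sulfur. A cyclopropyl group is a ring of three carbons.

The nitrile sulfide is the same molecule in both reactions. A phenyl ring sits on C7, C7 is triple-bonded to N5, and N5 is bonded to S2, with a positive charge drawn on N5 and a negative charge on S2. Each alkyne is terminal: C3 and C9 share a triple bond, and C9 carries a hydrogen.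

In both reactions two bonds form, C7-C3 and S2-C9, and no bond is drawn as breaking. C7-N5 and C3-C9 are triple bonds in the reactants and ring bonds in the product. The varied group sits directly on a reacting atom. That atom is C3, one end of the new bond C7-C3.

Each product contains a five-membered isothiazole ring. Going round it, the atoms are C7, N5, S2, C9 and C3. The phenyl ring stays on C7, the hydrogen stays on C9, and the varied group stays on C3.

All barriers here are electronic energies from one level, B3LYP-D3(BJ)/def2-SVP; the two barriers have the same kind of zero: the separated molecules; the energies in both media rest on the geometries optimised in the gas phase; which barrier is the lower is said only for gaps over 1.0 kcal/mol.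

For the 2-thienyl member the barrier in the gas phase is 6.4 kcal/mol, for the cyclopropyl member it is 8.8 kcal/mol; the gap is 2.4 kcal/mol, and the lower barrier is the 2-thienyl member's.

In a conductor-like polarizable continuum model of acetonitrile, the 2-thienyl member has a barrier of 9.3 kcal/mol and the cyclopropyl member one of 11.4 kcal/mol: the 2-thienyl member has the lower barrier, by 2.1 kcal/mol.

The change from the gas phase to the conductor-like model of acetonitrile moves the 2-thienyl member's barrier by +2.9 kcal/mol and the cyclopropyl member's by +2.6 kcal/mol; the gap, the cyclopropyl member's barrier less the 2-thienyl member's, goes from +2.4 kcal/mol to +2.1 kcal/mol: a move of 0.3 kcal/mol.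

With 343 pairs of 273 reactions of this class counted, a barrier's move has a median size of 2.4 kcal/mol, a gap's move one of 0.2 kcal/mol, and eight of ten gaps move by no more than 0.6 kcal/mol; the order that is called in the gas phase, in 116 pairs, stands in the conductor-like model of acetonitrile in 87, is turned round in none and is too close to call in 29; the count takes in this pair too.

If a further pair of this class is in question, the gap in the conductor-like model of acetonitrile is estimated as the gap in the gas phase, plus or minus 0.6 kcal/mol in eight cases of ten; against a gap's 0.2 kcal/mol, a barrier's own median move is 2.4 kcal/mol: twice as much or more; how true the continuum model is lies outside these numbers.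

The gap of this pair moves by 0.3 kcal/mol, which lies within the 0.6 kcal/mol that covers eight cases of ten; and the order stands: the lower barrier is the 2-thienyl member's in the gas phase and in the conductor-like model of acetonitrile.

How often such an estimate holds was counted on some computed cases of the class; for further cases it may hold less often.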